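Question: how high is the barrier of the cycloaddition `Br/[CH:4]=[CH:5]/[CH:2]=[CH2:3].O=C(C(F)(F)F)[CH:6]=[CH2:9]>>O=C(C(F)(F)F)[C@@H:6]1[C@@H:4](Br)[CH:5]=[CH:2][CH2:3][CH2:9]1`, and what does that number depend on?

Start with the drawn structures. The diene `[CH2:3]=[CH:2]/[CH:5]=[CH:4]/Br` carries a bromine atom on C4, while its other end, C3, is a plain methylene group. In the partner `[CH2:9]=[CH:6]C(=O)C(F)(F)F`, C6 bears the trifluoroacetyl group, and C9 is again an unsubstituted methylene end. Two bonds form, C3-C9 and C4-C6. C3-C2, C5-C4 and C9-C6 each drop to a single bond, and C2-C5 rises to a double bond. The product `O=C([C@H]1CCC=C[C@@H]1Br)C(F)(F)F` has bromine and the acyl group on neighbouring ring carbons. At the transition state the reacting atoms form a ring of six atoms, with the diene s-cis and the approach exo.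

How high is the saddle point, in which kind of energy, and counted from where? A convention comes before any figure: barriers are counted from the separated molecules; unless something else is named they are given in electronic energy, in the gas phase, at ωB97M-V/def2-TZVP//B3LYP-D3(BJ)/def2-SVP. With it, the calculation gives a barrier of 15.1 kcal/mol in electronic energy above the separated molecules at ωB97M-V/def2-TZVP//B3LYP-D3(BJ)/def2-SVP in the gas phase.

What does each further kind of energy make of this saddle point? With vibrations included at their ground level, the result is a barrier of 17.1 kcal/mol in electronic energy with zero-point energy above the separated molecules at ωB97M-V/def2-TZVP//B3LYP-D3(BJ)/def2-SVP in the gas phase. Thermal terms lead to a barrier of 16.2 kcal/mol in enthalpy above the separated molecules at ωB97M-V/def2-TZVP//B3LYP-D3(BJ)/def2-SVP in the gas phase. The next kind is a barrier of 30.7 kcal/mol in free energy (harmonic, 1 atm) above the separated molecules at ωB97M-V/def2-TZVP//B3LYP-D3(BJ)/def2-SVP in the gas phase. How are the softest vibrations handled? In one refinement, each vibration receives an entropy between that of a harmonic oscillator and that of a free rotor, closer to the rotor the softer it is, while every other thermal term is left harmonic. For this saddle point it yields a barrier of 31.6 kcal/mol in free energy (low modes after Grimme, 1 atm) above the separated molecules at ωB97M-V/def2-TZVP//B3LYP-D3(BJ)/def2-SVP in the gas phase. Changing the standard state, the same treatment has a barrier of 29.7 kcal/mol in free energy (low modes after Grimme, 1 M) above the separated molecules at ωB97M-V/def2-TZVP//B3LYP-D3(BJ)/def2-SVP in the gas phase.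

From where is the count taken, if the two molecules meet ahead of the saddle point? Seen from this second starting point, the computed climb is a barrier of 15.9 kcal/mol in electronic energy above the complex of the two partners at ωB97M-V/def2-TZVP//B3LYP-D3(BJ)/def2-SVP in the gas phase. With soft modes treated after Grimme, it becomes a barrier of 19.2 kcal/mol in free energy (low modes after Grimme, 1 atm) above the complex of the two partners at ωB97M-V/def2-TZVP//B3LYP-D3(BJ)/def2-SVP in the gas phase. How far apart do the two zeros lie at the level of the geometry? There, counted from the complex of the two partners the barrier in electronic energy at B3LYP-D3(BJ)/def2-SVP in the gas phase is 3.6 kcal/mol higher than counted from the separated molecules. Keep basis-set superposition in mind: with a double-zeta basis, partners that sit close use each other's basis functions, so the complex and the saddle point both come out a few kcal/mol too low relative to the separated molecules.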